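Two bonds have to break in `COC(=O)[C:3]1=[C:5](c2ccoc2)[C@@H:6]2O[C@H:8]1[CH:4]=[CH:7]2>>COC(=O)[C:3]#[C:5]c1ccoc1.o1[cH:6][cH:7][cH:4][cH:8]1`, C6-C5 and C8-C3, and no bond between atoms that are unbonded in the reactant has to form. The step drawn here, read from left to right, is a retro-Diels-Alder loss of an alkyne from a 7-oxanorbornadiene to a furan. The reactant is a bicycle with C6 and C8 as its bridgeheads, each bearing one hydrogen. Three bridges link these two carbons: a single oxygen atom, the pair C7 and C4, and the pair C5 and C3. C6 is bonded to C5, to C7 and to the oxygen; C8 is bonded to C3, to C4 and to the same oxygen. The atoms C3, C5, C6, C7, C4 and C8 make up a six-membered carbon ring, and the oxygen closes two five-membered rings across it, one through C5 and C3 and one through C7 and C4. A double bond joins C4 and C7, and each of these carbons carries one hydrogen. A second double bond joins C3 and C5, and this one carries both substituents: C3 bears the methyl ester group, and C5 bears a furyl group, attached through a ring carbon that is not next to the oxygen of that ring. As the molecule separates in two, C6-C7 and C4-C8 each rise to a double bond, and C7-C4 drops to a single bond. The new five-membered furan ring consists of the oxygen, C6, C7, C4 and C8, with one hydrogen on each carbon. C3-C5 rises to a triple bond, giving an alkyne with the ester group on C3 and the furyl group on C5. Geometries from B3LYP-D3(BJ)/def2-SVP; on them electronic energies in the gas phase, barriers from the reactant at its lowest located minimum. The barrier of this step: 38.4 kcal/mol at B3LYP-D3(BJ)/def2-SVP; 36.5 kcal/mol at B3LYP-D3(BJ)/def2-TZVP; the move, -1.9 kcal/mol. Among the 193 steps of its class computed alike the median move is -1.6 kcal/mol; between -2.4 kcal/mol and -1.2 kcal/mol lie eight of ten: this step lies inside that span. For a next step of this class computed alike: add the class's median to the barrier at B3LYP-D3(BJ)/def2-SVP and allow for 0.8 kcal/mol: in eight of ten or more of these steps the sum lay that near the barrier at B3LYP-D3(BJ)/def2-TZVP. On this step itself 38.4 kcal/mol with the median added gives 36.8 kcal/mol, 0.3 kcal/mol from the 36.5 kcal/mol at B3LYP-D3(BJ)/def2-TZVP: within that allowance; with nothing added the two barriers lie 1.9 kcal/mol apart; this step is one of the 193 steps counted. With the geometries unchanged, a better level, ωB97M-V/def2-TZVP, gives this step a barrier of 44.0 kcal/mol.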